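Start with the bonds to be made and broken, labels in hand: `[Cl:1][C:7][Cl:5].CC[C:3]#[C:6]C(=O)C(F)(F)F>>CC[C:3]1=[C:6](C(=O)C(F)(F)F)[C@@:7]1([Cl:1])[Cl:5]`. The step drawn here, read from left to right, is an addition of a singlet carbene to an alkyne (a cyclopropene forms). Which bonds are new on the product side? C7-C3 and C7-C6, two bonds, both from C7. Which are gone? None is drawn as breaking, and no atom leaves either molecule. What you do see altered in the drawing is C3-C6, written triple on the left and double on the right. Now look at the molecules themselves. On the left you have two of them. The first, `[Cl:1][C:7][Cl:5]`, is dichlorocarbene: C7 carries Cl1 and Cl5 and nothing else, a carbon with just two neighbours. The second, `CC[C:3]#[C:6]C(=O)C(F)(F)F`, is the alkyne. What sits at its reacting carbons? C3 bears an ethyl group, and C6 bears a ketone carbonyl whose carbon has a trifluoromethyl group on its other side. On the right you have one molecule, `CC[C:3]1=[C:6](C(=O)C(F)(F)F)[C:7]1([Cl:1])[Cl:5]`, with a three-membered ring made of C3, C6 and C7. How many neighbours does each ring atom have? C3 and C6 have three each, and C7 has four: Cl1, Cl5, C3 and C6.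

By reaction energy is meant the difference between the separate, relaxed molecules of the two sides; the comparison is of electronic energies in the gas phase; one set of geometries, optimised at B3LYP-D3(BJ)/def2-SVP, serves both levels. The reaction energy of this step is -71.2 kcal/mol at B3LYP-D3(BJ)/def2-SVP, -66.5 kcal/mol at ωB97M-V/def2-TZVP, a shift of +4.7 kcal/mol. Among the 239 steps counted for this class, the shift has its median at +6.1 kcal/mol; +5.0 kcal/mol to +7.3 kcal/mol holds eight of ten; among those counted, this step lies under that span. For a further step in this class, add 6.1 kcal/mol to the value at B3LYP-D3(BJ)/def2-SVP, and the result estimates its reaction energy at ωB97M-V/def2-TZVP, with a margin of 1.2 kcal/mol, that span's farthest reach from its median; such a margin covers the move from one level to the other and says nothing of the error left at the second. On this step: -71.2 kcal/mol plus 6.1 kcal/mol gives -65.1 kcal/mol; the calculation at ωB97M-V/def2-TZVP has -66.5 kcal/mol; 1.4 kcal/mol apart, outside the margin.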